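The forecaster thought at once of an internal redox shuffle carried by two hydrogens. I want to retell that view before any number comes in.

I begin with what the drawings give me. The reactant is `CC(=O)C(O)C(N)O`. The product is `CC(O)C(O)C(N)=O`. With labels, the whole step is `C[C:7](C(O)[CH:3](N)[OH:9])=[O:5]>>C[CH:7](C(O)[C:3](N)=[O:9])[OH:5]`. In the reactant C3 carries an amino group, the hydrogen H3 and the hydroxyl oxygen O9 with H9 on it. C7 carries a methyl group and is doubly bonded to O5. One carbon with a hydroxyl group sits between C3 and C7. In the product the former H3 stands on C7 and the former H9 stands on O5. Four bonds to hydrogen are at stake. C7-H3 forms. O5-H9 forms. C3-H3 breaks. O9-H9 breaks. C3-O9 rises to a double bond. C7-O5 drops to a single bond. The six reacting atoms close a ring at the saddle point.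

Now the forecast. The forecaster pictured H3 as a hydride handed to the carbonyl carbon. It thought H9 would go as a proton to the carbonyl oxygen. The forecaster reasoned that the six-membered ring would let both transfers happen in one event. It reasoned that the amino and hydroxyl groups on C3 should make H3 a willing hydride. The forecaster held that the new amide would put the product below the reactant. It also argued that the bent arrangement between the two carbons should keep the barrier from being small. The forecaster expected a barrier of middling to high size. It expected C3-H3 to be clearly stretched but still holding. It expected O5-H9 to be still long. The forecaster judged that the stable product would speak against a late saddle point, and it concluded that the saddle point should be central.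

I turn to the geometry. How long are the four bonds to hydrogen at the saddle point? The calculation gives 1.48 Å for C7-H3 and 1.59 Å for O5-H9 and 1.60 Å for C3-H3 and 1.03 Å for O9-H9 at the transition state.

Next I want bond orders, and I fix the terms for them: by bond order is meant the Wiberg bond order in the IAO basis, by charge the IAO charge, at B3LYP-D3(BJ)/def2-SVP on the data set's geometries. For the hydrogen on carbon the calculation gives a C3-H3 bond order of 0.35 at the transition state and a C7-H3 bond order of 0.44. For the hydrogen on oxygen it gives an O9-H9 bond order of 0.66 and an O5-H9 bond order of 0.19. On how far the two bonds of H3 have come: C3-H3 has made 62% of its change in bond order, and C7-H3 has made 47% of its change in bond order. On the two bonds of H9: O9-H9 has made 20% of its change in bond order, and O5-H9 has made 19% of its change in bond order. I set the breaking pair side by side: at the transition state, C3-H3 is further along than O9-H9. I do the same for the forming pair: C7-H3 is further along than O5-H9 at the transition state. Over all four, the four forming and breaking bonds have made 37% of their change in bond order on average at the transition state. The calculation also gives a synchronicity of 0.68 at the transition state.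

What charge sits on the hydrogen between the two carbons? The calculation gives -0.07 e on H3 at the transition state, and for the other hydrogen 0.35 e on H9.

Now I need energies. The convention comes in here: energies are given in electronic energy at B3LYP-D3/TZVP in the gas phase, unless something else is named, and a barrier is counted from the reactant as the data set optimised it on its own. The energies are the RGD1 data set's own, at B3LYP-D3/TZVP; the set assigned the saddle point to this reaction with a trained classifier and reports no path followed from it at a DFT level; bond orders and charges are ours, at B3LYP-D3(BJ)/def2-SVP on the data set's geometries. How high is the climb? The calculation gives a 51.7 kcal/mol barrier in electronic energy at B3LYP-D3/TZVP in the gas phase (above the reactant as the data set optimised it on its own). Where does the product lie? The calculation gives a reaction energy of -15.1 kcal/mol in electronic energy at B3LYP-D3/TZVP in the gas phase (between the molecules of the two sides, each as the data set optimised it on its own). For the way back the calculation gives a 66.8 kcal/mol reverse barrier in electronic energy at B3LYP-D3/TZVP in the gas phase (above the product as the data set optimised it on its own).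

I go through the guesses one at a time. On the height: the blind forecast of 36.0 kcal/mol for the barrier in electronic energy at B3LYP-D3/TZVP in the gas phase (above the reactant as the data set optimised it on its own) came out 15.7 kcal/mol too low. On the breaking bond at carbon: the blind forecast of 1.30 Å for C3-H3 at the transition state came out 0.30 Å too short. On the forming bond at oxygen: the forecast of 1.25 Å for O5-H9 came out 0.34 Å too short. On where the saddle point stands: the blind forecast that the transition state would be central does not hold: this is an early transition state.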